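`O=[N+]([O-])c1ccc([N+:8](=[CH2:1])[CH-:9]/[CH:6]=[CH:3]\[CH3:7])cc1`

As drawn, N8 carries the one group that differs between these two reactions: a 4-nitrophenyl group in `O=[N+]([O-])c1ccc([N+:8](=[CH2:1])[CH-:9]/[CH:6]=[CH:3]\[CH3:7])cc1>>O=[N+]([O-])c1ccc([N:8]([CH3:1])/[CH:9]=[CH:6]\[CH:3]=[CH2:7])cc1` and a 3-pyridyl group in `c1cncc([N+:8](=[CH2:1])[CH-:9]/[CH:6]=[CH:3]\[CH3:7])c1>>c1cncc([N:8]([CH3:1])/[CH:9]=[CH:6]\[CH:3]=[CH2:7])c1`. Everything else is common to the pair. N8 is formally positive, double-bonded to the methylene carbon C1 and singly bonded to C9, the formally negative carbon. From C9 a chain runs through C6 and C3 to the methyl carbon C7.

In the step, H7 passes from C7 to C1: H7-C1 forms and H7-C7 breaks. In the same step, C7-C3 and C6-C9 each rise to a double bond, while C3-C6 and N8-C1 each drop to a single bond. The varied group stands on neither carbon that exchanges H7. It sits on N8, next to C1, the atom that gains the bond to H7, and the whole chain separates it from C7.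

What does exchanging one ring for the other do to the barrier? At the transition state, how far has each bond to H7 come in each member, and does either bond stand ahead? Where does each step end?

The setting, unless another is named: electronic energy, ωB97M-V/def2-TZVP//B3LYP-D3(BJ)/def2-SVP, the gas phase, with a barrier measured from the reactant at its lowest located minimum. In the calculation, going from the 3-pyridyl member to the 4-nitrophenyl member lowers the barrier in electronic energy above the reactant at its lowest located minimum at ωB97M-V/def2-TZVP//B3LYP-D3(BJ)/def2-SVP in the gas phase by 2.7 kcal/mol, from 7.5 kcal/mol to 4.8 kcal/mol.

Now the two transition states, one member at a time. Charges are IAO charges and bond orders are Wiberg bond orders in the IAO basis, at B3LYP-D3(BJ)/def2-SVP. C1 is the reacting atom next to N8, the bearer of the ring. The bonds to look at are H7-C1 and the bond that H7 leaves, H7-C7. At the transition state of the 3-pyridyl member, H7-C7 and H7-C1 are about equally far along. Turning to the 4-nitrophenyl ring, H7-C7 and H7-C1 are about equally far along at the transition state of the 4-nitrophenyl member. Along the reaction path, the transition state is early in both members.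

And the charges on H7, C7 and C1, the mean progress of the two bonds, and the evenness of their change? Here the optimised structures show that the two members are about the same in the mean share of their change in bond order that the two forming and breaking bonds have made, the charge on H7, the charge on C7, the charge on C1 and the synchronicity, all at the transition state.

The products remain to be considered. In both, N8 is formally neutral, C1 has become a methyl group, and the chain ends in a terminal methylene at C7. For the energy of the whole step, the reaction energy in electronic energy between the reactant and the product, each at its lowest located minimum at ωB97M-V/def2-TZVP//B3LYP-D3(BJ)/def2-SVP in the gas phase for the 4-nitrophenyl member, -34.4 kcal/mol, is lower than that for the 3-pyridyl member, -29.7 kcal/mol.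

Finally, at the geometry's own level, the barrier in electronic energy above the reactant at its lowest located minimum at B3LYP-D3(BJ)/def2-SVP in the gas phase for the 3-pyridyl member, 5.2 kcal/mol, is higher than that for the 4-nitrophenyl member, 2.9 kcal/mol.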